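Look at what sits around the reacting atoms in this reaction: `C1=C[CH2:4][CH2:7][CH2:2]OC1>>C(=C/[CH3:4])/CO[CH:2]=[CH2:7]`. The reactant `C1=CCO[CH2:2][CH2:7][CH2:4]1` is a seven-membered ring with one oxygen and one carbon-carbon double bond. C4 stands next to that double bond, C2 carries the ring oxygen, and C7 lies between them, joined to both. The product `[CH2:7]=[CH:2]OC/C=C\[CH3:4]` is an open chain with the oxygen inside it and two carbon-carbon double bonds. So what has to happen? C7-C4 breaks, so the ring opens. C7-H7 breaks and C4-H7 forms, which makes C4 a methyl group. C2-H2 breaks and C7-H2 forms. C7-C2 rises to a double bond, with C2 still on the oxygen.

What would you expect from the drawing alone? The forecaster reasoned that a carbon-carbon scission paired with two hydrogen shifts would cost a great deal of energy. The forecaster expected the heavy work to lie in the cleavage of C7-C4 with H7 sliding onto C4. The shift of H2 from C2 to C7 should then be nearly free, so C7-H7 should break before C2-H2. That would give a path in two stages through a single transition state. The transition state should sit near the midpoint of the carbon-carbon stretching and the first hydrogen transfer, which would make it central.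

Now walk the path with me. Unless something else is named, an energy here is an electronic energy at B3LYP-D3(BJ)/def2-SVP in the gas phase, and a barrier is counted from the minimum at the reactant end of the path. By bond order is meant the Wiberg bond order in the IAO basis, by charge the IAO charge. Where does the transition state lie? The transition state lies at 50% of the stretch of the path in which the bonds change. Turn to C7-C4, C7-H7 and C4-H7 there: at 50% of the stretch of the path in which the bonds change the electronic energy at B3LYP-D3(BJ)/def2-SVP in the gas phase is 97.7 kcal/mol above the minimum at the reactant end of the path, with C4-H7 at 1.14 Å (bond order 0.78), C7-H2 at 1.87 Å (0.10), C7-H7 at 1.66 Å (0.17), C2-H2 at 1.14 Å (0.82), C7-C4 at 2.58 Å (0.16). The carbon-carbon stretching and the first hydrogen transfer are both further along at the transition state than the midpoint that the forecaster expected.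

How high is this saddle point? The calculation gives a barrier in electronic energy above the minimum at the reactant end of the path at ωB97M-V/def2-TZVP//B3LYP-D3(BJ)/def2-SVP in the gas phase that comes to 97.3 kcal/mol. Beside it stands a barrier in electronic energy above the minimum at the reactant end of the path at B3LYP-D3(BJ)/def2-SVP in the gas phase that comes to 97.7 kcal/mol. The blind forecast of 85.0 kcal/mol for the barrier in electronic energy above the minimum at the reactant end of the path at B3LYP-D3(BJ)/def2-SVP in the gas phase lies 12.7 kcal/mol under the calculated value.

Now the place of the transition state among the bonds: the blind forecast that the transition state would be central holds: the several forming and breaking bonds have made 54% of their change in bond order at the transition state, on average: by that measure (under 40% early, over 60% late) it is central; where it lies on the way, in per cent of the stretch, is another measure.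

And do the bonds change together or one after the other? The blind forecast that C7-H7 would change before C2-H2 along the path holds: along the path C7-H7 changes before C2-H2. Take the two breaking bonds to hydrogen: C7-H7 is half changed at 28% of the stretch of the path in which the bonds change, while C2-H2 is half changed at 80% of that stretch. The blind forecast that the path would run in two stages does not hold: along the path the bonds change in one stage.

Follow H2 on to C7: at 99% of the stretch of the path in which the bonds change the electronic energy at B3LYP-D3(BJ)/def2-SVP in the gas phase is 64.5 kcal/mol above the minimum at the reactant end of the path, with C4-H7 at 1.10 Å (bond order 0.92), C7-H2 at 1.15 Å (0.84), C7-H7 at 2.14 Å (0.02), C2-H2 at 1.65 Å (0.09), C7-C4 at 2.90 Å (0.01). The point at 99% of that stretch is not the path's end: its energy stands 50.0 kcal/mol above the minimum at the product end of the path. The step carries a reaction energy in electronic energy between the minima at the two ends of the path at B3LYP-D3(BJ)/def2-SVP in the gas phase that comes to 14.5 kcal/mol.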